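The same two molecules, `Cc1ccc(C)o1` and `COCC=S`, can join along two paths, named exo and endo, and the bonds made on them are the same. The first molecule is a diene: a five-membered ring holding one oxygen, with a methyl group on each carbon bonded to that oxygen. The second is a dienophile: a carbon-sulfur double bond whose carbon carries a methoxymethyl group and one hydrogen.

With labels on the reacting atoms, the exo path runs `C[c:1]1o[c:4](C)[cH:5][cH:3]1.COC[CH:6]=[S:2]>>COC[C@@H:6]1[C@:1]2(C)O[C@@:4](C)([CH:5]=[CH:3]2)[S:2]1` and the endo path runs `C[c:1]1o[c:4](C)[cH:5][cH:3]1.COC[CH:6]=[S:2]>>COC[C@H:6]1[C@:1]2(C)O[C@@:4](C)([CH:5]=[CH:3]2)[S:2]1`. C1 and C4 are the two ring carbons that carry the methyl groups. C3 and C5 are the two ring carbons that carry hydrogen, with C3 bonded to C1 and C5 bonded to C4. C6 is the carbon of the dienophile and S2 is its sulfur.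

Two bonds form, C1-C6 and C4-S2, and each joins one end of the diene to one end of the dienophile. C1-C3 drops to a single bond, C5-C4 drops to a single bond, C3-C5 rises to a double bond, and C6-S2 drops to a single bond. The oxygen stays bonded to C1 and C4 and becomes a bridge across a new ring of six atoms: C1, C6, S2, C4, C5 and C3. C1 ends up bonded to its methyl carbon, the oxygen, C3 and C6. C4 ends up bonded to its methyl carbon, the oxygen, C5 and S2. C6 ends up bonded to hydrogen, the methoxymethyl group, S2 and C1.

The products are `COC[C@H:6]1[S:2][C@:4]2(C)[CH:5]=[CH:3][C@@:1]1(C)O2` on the exo path and `COC[C@@H:6]1[S:2][C@:4]2(C)[CH:5]=[CH:3][C@@:1]1(C)O2` on the endo path. Written side by side, these two structures differ at one atom, C6, in the arrangement of the groups around it.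

That leaves three things open. How far have C1-C6 and C4-S2 come when each path reaches its transition state? How high is each barrier? And what differs between the two transition states?

On both paths the reacting atoms form a ring of six atoms at the transition state, exo on one path and endo on the other. For the question of how far the bonds have come, bond orders are Wiberg bond orders in the IAO basis, at B3LYP-D3(BJ)/def2-SVP. Following the first path up to its saddle point, the optimised structure has 2.11 Å for C1-C6 and 2.49 Å for C4-S2 at the exo transition state. The second path's saddle point has 2.07 Å for C1-C6 and 2.51 Å for C4-S2 at the endo transition state. Where along each path do these structures stand? In the calculation, the transition state is central in both paths.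

Now for the energies: here the level is ωB97M-V/def2-TZVP//B3LYP-D3(BJ)/def2-SVP in the gas phase, energies are told in electronic energy and a barrier is measured from the separated molecules, save where something else is named. Between the two paths, from the exo path to the endo path the barrier in electronic energy above the separated molecules at ωB97M-V/def2-TZVP//B3LYP-D3(BJ)/def2-SVP in the gas phase goes down by 4.0 kcal/mol, from 7.7 kcal/mol to 3.7 kcal/mol. With both barriers in hand, the endo path is favoured over the exo path, of the paths computed.

What sets the two transition states apart? Start with C1-C6, the new bond at the carbon that bears the methoxymethyl group: C1-C6 at the exo transition state, 2.11 Å, is longer than that bond at the endo transition state, 2.07 Å. Turning to the sulfur end of the ring, the two paths are about the same in the C4-S2 distance, the mean share of their change in bond order that the two forming bonds have made and the synchronicity, all at the transition state.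

At the product end of each path, the reaction energy in electronic energy between the separate, relaxed molecules of the two sides at ωB97M-V/def2-TZVP//B3LYP-D3(BJ)/def2-SVP in the gas phase on the endo path, -19.6 kcal/mol, is lower than that on the exo path, -17.7 kcal/mol. One more pair of barriers belongs beside the gap given above: the barrier in electronic energy above the separated molecules at B3LYP-D3(BJ)/def2-SVP in the gas phase on the exo path, 3.3 kcal/mol, is higher than that on the endo path, -0.4 kcal/mol.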